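In `C/[CH:3]=[CH:9]/[CH2:5][SiH2:1]c1ccccc1>>C[C@H:3]([CH:9]=[CH2:5])[SiH2:1]c1ccccc1`, which bonds have to change, and how high is the barrier for it?

Start with the bonds that have to be made and broken. Si1-C3 forms and Si1-C5 breaks. C5-C9 rises to a double bond, and C9-C3 drops to a single bond. Those four changes are the whole reaction, and each of them touches the same short chain of atoms.

Now read the reactant along that chain. A methyl group stands on C3, C3 is double-bonded to C9, C9 is singly bonded to C5, and C5 carries Si1. Si1 bears a phenyl group and two hydrogens. The three carbons C3, C9 and C5 thus form a chain with silicon attached at the C5 end.

In the product the same three carbons stand in the same sequence, but silicon is attached at the C3 end. The double bond has changed places to match: C5 is now a terminal methylene end, and C5 and C9 make up a vinyl group on C3.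

Take stock of what stays put. No atom enters or leaves, so reactant and product are isomers. C3 and C9 keep one hydrogen each, and C5 keeps its two. The methyl group stays on C3. The six-membered phenyl ring stays on Si1, and none of its bonds is among those that change.

Count the neighbours as well. Si1 has four in both structures, and C9 has three in both. C3 goes from three neighbours to four, while C5 goes from four to three. C3 ends up carrying four different groups, a hydrogen, the methyl group, the silyl group and the vinyl group, so the product has a stereocentre there, drawn as one configuration. The trans double bond of the reactant is gone.

So how high is the barrier for this single step?

Each number in a solvent rests on single points at the gas-phase geometries, in electronic energy at B3LYP-D3(BJ)/def2-SVP, and is set against the gas phase; the barrier is counted from the minimum at the reactant end of the path; up to 0.5 kcal/mol counts as about the same.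

For this passage of Si1 from C5 to C3, the calculation gives a barrier of 48.2 kcal/mol in the gas phase.

Acetonitrile lowers the barrier by 0.3 kcal/mol in the conductor-like model and lowers it by 0.1 kcal/mol in SMD: both count as about the same as in the gas phase.

Toluene lowers the barrier by 0.2 kcal/mol in the conductor-like model and raises it by 0.2 kcal/mol in SMD: both count as about the same as in the gas phase.

Acetonitrile and toluene leave the barrier about where the other does, 0.1 kcal/mol apart, both in the conductor-like model.

By charge is meant the IAO charge.

The labelled atoms are, as drawn, the silicon Si1 and the chain carbons C3, C9 and C5: Si1-C3 forms, Si1-C5 breaks, C5-C9 rises to a double bond and C9-C3 drops to a single bond.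

The labelled atoms bear 0.16 e more charge, whatever its sign, at the transition state than at the reactant end of the path.

Of every 100 steps computed alike whose labelled atoms bear over 0.10 e more charge, signs aside, at the transition state, acetonitrile in the conductor-like model lowers the barrier in 62, leaves it about the same in 21 and raises it in 17: this step is one of the 21 with about the same barrier; in SMD acetonitrile leaves this step's barrier about the same.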